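`N[C:1](C[CH:4]([NH2:2])[CH2:6]O)=[O:5]`

For the bonds C6-C1, O5-H2, C4-C6 and N2-H2 in `N[C:1](C[CH:4]([NH2:2])[CH2:6]O)=[O:5]>>[H]/[N:2]=[CH:4]/C[C:1](N)([OH:5])[CH2:6]O`, which are made, which are broken, how high is the barrier in two kinds of calculation, and what can I allow for on a next step of this kind?

The steps of one class all share one pattern of changing bonds between the same elements; in this step a carbon-carbon bond forms, a hydrogen-oxygen bond forms, a carbon-carbon bond breaks, a hydrogen-nitrogen bond breaks, a carbon-nitrogen single bond becomes a double bond and a carbon-oxygen double bond becomes a single bond; the members are steps that start from one molecule, taken from a public data set and computed anew. Membership goes by the changing bonds and by which of them share an atom, not by what else the molecule bears; the largest member has 10 non-hydrogen atoms.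

Take the reactant, `N[C:1](=[O:5])C[CH:4]([NH2:2])[CH2:6]O`, an open chain. C1 is the amide carbon: it bears an amino group, the doubly bonded O5 and a methylene that joins it to C4. C4 bears one hydrogen, the amino nitrogen N2, that methylene and C6. N2 carries two hydrogens, of which H2 is the one that takes part. C6 is a methylene carbon with a hydroxyl group. C4-C6 breaks and C6-C1 forms, so the hydroxymethyl group passes from C4 to C1. N2-H2 breaks and O5-H2 forms, so H2 passes from nitrogen to oxygen. C4-N2 rises to a double bond and C1-O5 drops to a single bond. At the saddle point the reacting atoms form a ring of six atoms: C1, O5, H2, N2, C4 and C6. The product, `[H]/[N:2]=[CH:4]/C[C:1](N)([OH:5])[CH2:6]O`, has C1 as a carbon bearing the amino group, a hydroxyl group, the hydroxymethyl group and the methylene, and C4 as the carbon of a carbon-nitrogen double bond whose nitrogen keeps one hydrogen.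

Barriers from the minimum at the reactant end of the path, in electronic energy, in the gas phase, on geometries optimised at B3LYP-D3(BJ)/def2-SVP. The barrier of this step: 80.1 kcal/mol at M06-2X/def2-TZVP; 79.9 kcal/mol at ωB97M-V/def2-TZVP; the move, -0.2 kcal/mol. Eight of ten of the 60 steps of its class computed alike show a move between -0.9 kcal/mol and +2.9 kcal/mol, with a median of +0.2 kcal/mol: this step lies inside that span. The class's median move is small, +0.2 kcal/mol, so it is the allowance that counts; what carries over to a next step computed alike is the barrier at M06-2X/def2-TZVP plus the class's median, with an allowance of 2.7 kcal/mol, as an estimate of the barrier at ωB97M-V/def2-TZVP: in the class itself that held for eight of ten or more of the steps. Left as it stands, this step's 80.1 kcal/mol at M06-2X/def2-TZVP lies 0.2 kcal/mol from its barrier at ωB97M-V/def2-TZVP; once the median is added the distance is 0.4 kcal/mol (the sum: 80.3 kcal/mol): within the allowance; for this one step adding the median widens the miss. The 60 steps counted include this step.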